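`c1ccc([C:3]2=[CH:6][C@H:5]3O[C@@H:4]2[CH:1]=[CH:8]3)nc1`

Reading the groups off the drawing: a pyridine ring hangs on C3, joined through the ring carbon next to its nitrogen, and C6, the partner of C3 across a double bond, carries one hydrogen, in `c1ccc([C:3]2=[CH:6][C@H:5]3O[C@@H:4]2[CH:1]=[CH:8]3)nc1>>o1[cH:4][cH:1][cH:8][cH:5]1.c1ccc([C:3]#[CH:6])nc1`. As drawn, from left to right, this step is a retro-Diels-Alder loss of an alkyne from a 7-oxanorbornadiene to a furan.

The reactant `[CH:8]1=[CH:1][C@H:4]2O[C@@H:5]1[CH:6]=[C:3]2c1ccccn1` is a bicyclic skeleton with two bridgeheads, C4 and C5. Each bridgehead carries one hydrogen, and each is bonded to the same bridging oxygen. Three bridges link C4 and C5: that oxygen, the alkene unit of C3 and C6, and the alkene unit of C1 and C8. C3 is bonded to C4, and C6 to C5. On the other side, C1 is bonded to C4, and C8 to C5. C1 and C8 carry one hydrogen each, and the pyridine ring on C3 is the one substituent on the skeleton. Its nitrogen stands two bonds from C3. The carbons trace a six-membered ring through C3, C6, C5, C8, C1 and C4, and a five-membered ring runs through C4, C1, C8, C5 and the oxygen.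

Two bonds break: C4-C3 and C5-C6. C6-C3 rises to a triple bond. C4-C1 and C8-C5 rise to double bonds, and C1-C8 drops to a single bond. One fragment is the alkyne `[CH:6]#[C:3]c1ccccn1`, whose new triple bond has the pyridine ring on C3 and the hydrogen on C6. The other is the furan `[cH:8]1[cH:1][cH:4]o[cH:5]1`, in which C4 and C5 each bear their hydrogen and the oxygen and have lost their link to the alkene unit of C3 and C6.

Gas phase, electronic energies, barriers from the reactant at its lowest located minimum; the geometries come from B3LYP-D3(BJ)/def2-SVP. The barrier of this step: 36.0 kcal/mol at B3LYP/def2-SVP; 35.9 kcal/mol at B3LYP-D3(BJ)/def2-SVP; the move, -0.1 kcal/mol. Its class, 153 steps computed alike, has a median of -0.1 kcal/mol for that change, with eight of ten from -0.5 kcal/mol to +0.7 kcal/mol: this step lies inside that span. Between B3LYP/def2-SVP and B3LYP-D3(BJ)/def2-SVP the class's median move is small, -0.1 kcal/mol: on a next step of this class computed alike it is the allowance that counts: 0.8 kcal/mol around the barrier at B3LYP/def2-SVP with the median added, as in eight of ten or more of these steps. For this step too the sum came within the allowance: 35.9 kcal/mol, 0.0 kcal/mol from its barrier at B3LYP-D3(BJ)/def2-SVP.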